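Which bonds change in this step, what sits on its reacting atoms, and what barrier does it have?

Take the groups on the reacting atoms as they stand in the drawn reaction: `CC(C)C[C:1](=[CH2:4])[N-:9][N+:7]#[C:6]C>>CC(C)C[C:1]1=[N:9][N:7]=[C:6](C)[CH2:4]1`. The step drawn here, read from left to right, is a 1,5-electrocyclisation of an N-vinyl nitrile imine. C1 has three neighbours: the methylene carbon of an isobutyl group, C4 through a double bond, and N9 through a single bond. C4 is a bare methylene end, with two hydrogens and no other group. N9 carries a formal negative charge and bears no hydrogen; its other neighbour is N7. N7 carries a formal positive charge and stands in a triple bond to C6. C6 bears a methyl group, and its only other neighbour is N7.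

Now read the reactant as a whole. It has no ring. Its five reacting atoms form an open chain running C4, C1, N9, N7, C6, with the formal charges on the two neighbouring nitrogens, and C4 and C6 are the two ends of that chain.

Those two ends are the atoms that become bonded: C6-C4 forms, and it is the one new bond of the step. No bond breaks. The remaining changes that the drawings show are changes of order. C1-C4 drops to a single bond. N9-C1 rises to a double bond. C6-N7, drawn triple in the reactant, is drawn double in the product.

What is new in the product is a five-membered ring that holds both nitrogens and carries no formal charge. C4 is now its methylene, bonded to C1, which bears the isobutyl group, and to C6, which bears the methyl group.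

Barriers from the reactant at its lowest located minimum, in electronic energy, in the gas phase, on geometries optimised at B3LYP-D3(BJ)/def2-SVP. Between B3LYP/def2-SVP and B3LYP-D3(BJ)/def2-SVP this step's barrier moves by -1.4 kcal/mol: from 19.1 kcal/mol to 17.7 kcal/mol. Of its class 99 steps are computed alike: for them that move has a median of -1.5 kcal/mol, and eight of ten lie between -2.0 kcal/mol and -0.7 kcal/mol: this step lies inside that span. In eight of ten or more of these steps the class's median, added to the barrier at B3LYP/def2-SVP, gave the barrier at B3LYP-D3(BJ)/def2-SVP to within 0.8 kcal/mol: on a next step of the class computed alike allow for that much. On this step itself 19.1 kcal/mol with the median added gives 17.6 kcal/mol, 0.1 kcal/mol from the 17.7 kcal/mol at B3LYP-D3(BJ)/def2-SVP: within that allowance; without the median added the miss is 1.4 kcal/mol; this step is itself among the 99 steps counted.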